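A: Here is the step as drawn: `Br[C:6]1=[CH:3][CH2:5][S:1][CH:4]=[CH:8]1>>Br/[C:6]([CH:3]=[CH2:5])=[CH:8]/[CH:4]=[S:1]`. The ring has six atoms. S1 sits between the methylene carbon C5 and the alkene carbon C4, and C5 is bonded on its other side to the alkene carbon C3. The bromine atom sits on C6, which is bonded to C3 and C8.

B: Which bonds must change between the two drawings?

A: One bond breaks, S1-C5. S1-C4 rises to a double bond, and C5-C3 and C6-C8 each rise to a double bond. C3-C6 drops to a single bond, and so does C8-C4. The step drawn here, read from left to right, is a six-electron ring opening of a 2H-thiopyran, in which the bond from sulfur to the saturated ring carbon breaks, to an open-chain thiocarbonyl compound with a cis middle double bond.

B: What would one expect from those structures alone?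

A: The forecaster reasoned that the breaking bond would stretch while the pi system reorganised in one continuous motion. That should give one stage with a single transition state and no intermediate.

B: And where would the saddle point sit?

A: The forecaster argued that the opening would trade a carbon-sulfur single bond for a weak thiocarbonyl pi bond. Extended conjugation in the open chain should not make up for that loss. The opening should therefore be clearly endothermic. The forecaster concluded that the transition state would be late and would resemble the product, with the thiocarbonyl largely formed.

B: And the height?

A: The forecaster thought that the large sulfur atom would soften the breaking bond, and it reasoned that the endothermic character would still push the barrier up.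

B: Then to the calculation. Which conventions apply?

A: Unless the sentence names something else, read every energy as electronic energy at B3LYP-D3(BJ)/def2-SVP in the gas phase and every barrier as measured from the minimum at the reactant end of the path. The bond orders are of Wiberg's kind, in the IAO basis and the charges are IAO charges.

B: Take S1-C5, the bond that breaks. Where does it stand on the way up?

A: 51% into the stretch of the path in which the bonds change, the electronic energy at B3LYP-D3(BJ)/def2-SVP in the gas phase stands at 21.9 kcal/mol above the minimum at the reactant end of the path; S1-C5 is 2.47 Å long (bond order 0.46).

B: Where does the transition state lie?

A: The transition state comes at 65% of the stretch of the path in which the bonds change. The blind forecast that the transition state would be late holds: judged by how far the bond change has come at the transition state, 75% (under 40% early, over 60% late), the transition state is late; the per cent of the stretch says where it lies on the way, which is another measure.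

B: How high is that saddle point?

A: The calculation finds a 30.8 kcal/mol barrier in electronic energy above the minimum at the reactant end of the path at ωB97M-V/def2-TZVP//B3LYP-D3(BJ)/def2-SVP in the gas phase. The path itself has a 22.5 kcal/mol barrier in electronic energy above the minimum at the reactant end of the path at B3LYP-D3(BJ)/def2-SVP in the gas phase. The blind forecast of 31.0 kcal/mol for the barrier in electronic energy above the minimum at the reactant end of the path at B3LYP-D3(BJ)/def2-SVP in the gas phase turned out 8.5 kcal/mol too high.

B: And the shape of the path?

A: The blind forecast that the path would run in one stage holds: along the path the bonds change in one stage.

B: And S1-C5 beyond the transition state?

A: 98% into the stretch of the path in which the bonds change, the electronic energy at B3LYP-D3(BJ)/def2-SVP in the gas phase stands at 21.4 kcal/mol above the minimum at the reactant end of the path; S1-C5 is 2.93 Å long (bond order 0.12). The calculation arrives at a reaction energy that comes to 20.2 kcal/mol in electronic energy between the minima at the two ends of the path at B3LYP-D3(BJ)/def2-SVP in the gas phase.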